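Which bonds change in the step `CC(C)(C)[NH2+:4][BH3-:3].C[N:5]=[CH2:1]>>CC(C)(C)[NH:4][BH2:3].C[NH:5][CH3:1]`, and what do its two sides come to in the calculation? On the left stands `[BH3-:3][NH2+:4]C(C)(C)C`: a tert-butyl group sits on N4, N4 bears a formal positive charge and B3 a formal negative one, H4 stands on N4 and H3 on B3. Its partner `[CH2:1]=[N:5]C` has a methyl group on N5 and a methylene end at C1, with a double bond between C1 and N5. The step drawn here, read from left to right, is a transfer of two hydrogens from an amine borane to an imine. On the right stand `[BH2:3][NH:4]C(C)(C)C`, with one hydrogen left on N4 and two on B3 and no formal charge on either atom, and the amine `C[NH:5][CH3:1]`, in which C1 has become a methyl group on N5. Two bonds are new: H4-N5 places the hydrogen from N4 on the imine nitrogen, and H3-C1 places the hydrogen from B3 on the imine carbon. Two bonds are gone: H4-N4 and B3-H3. C1-N5 drops to a single bond. Energies, geometries and harmonic frequencies alike come from B3LYP-D3(BJ)/def2-SVP, gas phase; in this class two molecules become two others; for both reaction energies the reactant side's energy is taken off the product side's: a difference between the separate, relaxed molecules of the two sides; each species counts as an ideal gas at 1 atm, 298.15 K. This step's reaction energy: -28.7 kcal/mol in electronic energy, -26.9 kcal/mol in free energy; the correction is +1.8 kcal/mol. By itself the entropy term is +0.2 kcal/mol: no molecule is gained or lost, so little free motion is traded for vibration or back; zero-point energy and thermal enthalpy make up the other +1.6 kcal/mol of the correction. Whatever the class, over 2,071 computed steps in which two molecules become two others, the largest with 23 non-hydrogen atoms, the median correction is +1.9 kcal/mol, four in five from +0.1 kcal/mol to +3.7 kcal/mol; for a similar step of a class not counted here: add 1.9 kcal/mol to its electronic reaction energy; margin 1.8 kcal/mol. A step run backwards has the opposite correction, though, so that estimate holds only for steps like those counted. +1.8 kcal/mol is the median correction of 127 counted steps of this one class; four in five of them lie from +1.1 kcal/mol to +2.8 kcal/mol; the step told here stands inside that range. For a further step of the class: add 1.8 kcal/mol to its electronic reaction energy to obtain the one in free energy; margin 1.0 kcal/mol, that range's farthest reach from its median; it is the correction's spread that the margin measures: how accurate the reaction energy is at this level is another matter. On this step the coarser rule gives -26.8 kcal/mol against -26.9 kcal/mol computed: 0.1 kcal/mol apart, inside the coarser rule's margin of 1.8 kcal/mol. With the class's median, -28.7 kcal/mol plus 1.8 kcal/mol, the estimate for this step, -26.9 kcal/mol, meets the computed value to the tenth; the nearer estimate is the class's.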